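Let us start at the reactant end of the path, with the reaction as drawn: `Clc1ccccc1[C:5]#[N+:2][O-:9].C[C:4]#[C:6]C=O>>C[c:4]1[o:9][n:2][c:5](-c2ccccc2Cl)[c:6]1C=O`. The step drawn here, read from left to right, is a 1,3-dipolar cycloaddition of a nitrile oxide to an alkyne.

Take the left-hand molecule and read it atom by atom. C5 carries the benzene ring with its chlorine and is joined by a triple bond to N2, and N2 is joined to O9. N2 bears a formal positive charge, O9 a formal negative one. Now the right-hand molecule: you have a methyl group on C4, a triple bond between C4 and C6, and an aldehyde group on C6.

Next, read the right side of the arrow. The product has a five-membered ring of three carbons, one nitrogen and one oxygen. Walk round it and you meet C4, O9, N2, C5 and C6, and then C4 again. The methyl group stays on C4, the aldehyde group stays on C6, and the benzene ring with its chlorine stays on C5. Compare the two sides and you see what the drawing demands: C5-C6 forms and O9-C4 forms, two new bonds, and these two close the ring. Keep your eye on that pair from here on.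

Two conventions now, for everything that comes. The setting, unless another is named: electronic energy, B3LYP-D3(BJ)/def2-SVP, the gas phase, with a barrier measured from the complex of the two partners. Also, the bond orders are of Wiberg's kind, in the IAO basis.

Now follow the path. Where does the transition state lie? The transition state lies at 29% of the stretch of the path in which the bonds change. At that point the reacting atoms form a ring of five atoms, and you look at C5-C6 and O9-C4 there: at 29% of the stretch of the path in which the bonds change, the electronic energy at B3LYP-D3(BJ)/def2-SVP in the gas phase is 17.6 kcal/mol above the complex of the two partners, with C5-C6 at 2.29 Å (bond order 0.23), O9-C4 at 2.16 Å (0.25).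

How high is the climb to it? The calculation gives a barrier of 17.6 kcal/mol at B3LYP-D3(BJ)/def2-SVP in the gas phase, in electronic energy, above the complex of the two partners, and beside it stands a barrier of 18.3 kcal/mol at ωB97M-V/def2-TZVP//B3LYP-D3(BJ)/def2-SVP in the gas phase, in electronic energy, above the complex of the two partners.

Is this transition state early or late? Early or late is judged here by the bond orders: on average the two forming bonds have come 20% of their way at the transition state (early under 40%, late over 60%), which makes it early; the place on the way, in per cent of the stretch, is a second measure. The path has a single stage.

Now walk on along the path and look again at C5-C6 and O9-C4: at 74% of the stretch of the path in which the bonds change, the electronic energy at B3LYP-D3(BJ)/def2-SVP in the gas phase is 17.3 kcal/mol below the complex of the two partners, with C5-C6 at 1.76 Å (bond order 0.88), O9-C4 at 1.70 Å (0.80). Note that the point at 74% of that stretch is not the path's end: its energy stands 52.9 kcal/mol above the minimum at the product end of the path. For the whole step you have a -70.2 kcal/mol reaction energy at B3LYP-D3(BJ)/def2-SVP in the gas phase, in electronic energy, between the minima at the two ends of the path.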